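The step is drawn as `Clc1ccc(/[CH:7]=[S+:5]/[O-:6])cc1.C[C:2]#[C:9]CO>>C[C:2]1=[C:9](CO)[O:6][S:5][C@@H:7]1c1ccc(Cl)cc1`. On the left, C7 carries a para-chlorophenyl group and one hydrogen and is double-bonded to S5, which bears O6; S5 has the positive formal charge and O6 the negative one. In the other molecule, C2 and C9 share a triple bond, with a methyl group on C2 and a hydroxymethyl group on C9.

The step drawn here, read from left to right, is a 1,3-dipolar cycloaddition of a sulfine (a thiocarbonyl oxide) to an alkyne. Partner A is `[O-:6]/[S+:5]=[CH:7]/c1ccc(Cl)cc1`, which bears S5, O6 and C7, and partner B is `C[C:2]#[C:9]CO`, which bears C2 and C9.

Which bonds have to form? Two do, C7-C2 and O6-C9, and they close a five-membered ring of C2, C9, O6, S5 and C7. C7-S5 drops to a single bond, and the triple bond C2-C9 becomes the double bond of that ring.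

How close have these atoms come at the saddle point? The optimised structure has C7-C2 at 2.13 Å and O6-C9 at 2.25 Å at the transition state. The finished ring has C7-C2 at 1.52 Å at the product end of the path and O6-C9 at 1.37 Å.

By bond order is meant the Wiberg bond order in the IAO basis, by charge the IAO charge, at B3LYP-D3(BJ)/def2-SVP. How far has each new bond come? C7-C2 stands at 39% of its change in bond order at the transition state, and O6-C9 stands at 24% of its change in bond order. The saddle point shows a synchronicity of 0.77 at the transition state.

And the bonds already present? The same structure has a C7-S5 bond order of 1.25 at the transition state, a C2-C9 bond order of 2.37 and an O6-S5 bond order of 1.11.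

Where on the path does this point lie? This is an early transition state, and along the path the bonds change in one stage.

Which partner gives electrons on the way there? Partner B has given up 0.09 e of charge at the transition state, and partner A has taken up 0.09 e of charge at the transition state.

How high is the climb? Energies are given in electronic energy at ωB97M-V/def2-TZVP//B3LYP-D3(BJ)/def2-SVP in the gas phase, unless something else is named, and a barrier is counted from the complex of the two partners. The calculation gives a 24.4 kcal/mol barrier in electronic energy above the complex of the two partners at ωB97M-V/def2-TZVP//B3LYP-D3(BJ)/def2-SVP in the gas phase.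

Where does the step end? The path as a whole has a reaction energy of -43.8 kcal/mol in electronic energy between the minima at the two ends of the path at ωB97M-V/def2-TZVP//B3LYP-D3(BJ)/def2-SVP in the gas phase.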